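What sits at the reacting atoms of `C1CC1[c:10]1[n:5][n:3][cH:11][n:2][n:8]1` and `[CH:7]#[CH:4]`? C10 bears a cyclopropyl group and C11 a hydrogen. These two carbons stand opposite each other in a six-membered ring whose other four atoms are nitrogens: N5 and N8 flank C10, N3 and N2 flank C11. C7 and C4 each bear one hydrogen and share a triple bond.

What is the step as drawn? It reads `C1CC1[c:10]1[n:5][n:3][cH:11][n:2][n:8]1.[CH:7]#[CH:4]>>C1CC1[C@@:10]12[N:5]=[N:3][C@@H:11]([N:2]=[N:8]1)[CH:7]=[CH:4]2`.

The step drawn here, read from left to right, is a Diels-Alder reaction of an azine with an alkyne.

Which bonds change? Two bonds form: C11-C7 and C10-C4. C7-C4 drops from a triple to a double bond. N3-N5 and N2-N8 rise to double bonds, while C11-N2, C11-N3, N8-C10 and N5-C10 drop to single bonds.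

What is new in `[CH:7]1=[CH:4][C@:10]2(C3CC3)[N:5]=[N:3][C@H:11]1[N:2]=[N:8]2`? It has a bicyclic skeleton in which three two-atom bridges link C10 and C11: N5 with N3, N8 with N2, and C4 with C7. C10 now bears the cyclopropyl group, two nitrogens and C4, all through single bonds. C11 bears its hydrogen, two nitrogens and C7.

Both barriers are electronic energies in the gas phase, counted from the separated molecules, on geometries from B3LYP-D3(BJ)/def2-SVP.

From B3LYP-D3(BJ)/def2-SVP to ωB97M-V/def2-TZVP this step's barrier goes from 14.8 kcal/mol to 18.1 kcal/mol: by +3.3 kcal/mol.

The moves of 182 steps computed alike in its class have the median +4.5 kcal/mol; between +3.6 kcal/mol and +5.9 kcal/mol fall eight of ten moves: this step lies under the lower end of that span.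

What carries over to a next step computed alike is the barrier at B3LYP-D3(BJ)/def2-SVP plus the class's median, with an allowance of 1.4 kcal/mol, as an estimate of the barrier at ωB97M-V/def2-TZVP: it held in eight of ten or more of these steps.

By themselves this step's two barriers differ by 3.3 kcal/mol; the median puts the sum at 19.3 kcal/mol, a distance of 1.2 kcal/mol: within the allowance; the allowance is the longer of the span's two sides from the median, so a step beyond the end nearer the median can still lie within the allowance.

The 182 steps counted include this step.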